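Start with what sits where in `COC(OC)c1cccc[c:7]1[O:8][C:1](C)=[S:6]>>COC(OC)c1cccc[c:7]1[S:6][C:1](C)=[O:8]`. You see a benzene ring, and C7 is one of its carbons. The ring carbon next to C7 carries a dimethoxymethyl group. On C7 sits O8, which links the ring to C1, and C1 bears a methyl group and a double bond to S6. The step drawn here, read from left to right, is a 1,3 shift of an aryl group from oxygen to sulfur in O-aryl thiono compounds.

Which bonds have to change? C7-S6 forms and C7-O8 breaks, so C7 trades O8 for S6. Meanwhile O8-C1 rises to a double bond and C1-S6 drops to a single bond. One convention before we go on: bond orders are Wiberg bond orders in the IAO basis and charges are IAO charges, at B3LYP-D3(BJ)/def2-SVP.

Now you have questions to put. How long are the two bonds at C7 at the saddle point, how far has each come, and how high is the climb?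

Take the lengths. The reactant has C7-O8 at 1.39 Å at the reactant end of the path, and the product has C7-S6 at 1.79 Å at the product end of the path. The saddle point shows 2.31 Å for C7-S6 and 1.88 Å for C7-O8 at the transition state. It carries a single imaginary frequency of 558i cm-1. How is that motion shared? Of the stretching of the two forming and breaking bonds in the imaginary mode, C7-O8 makes up 73%.

How far has each bond come? The optimised structure has C7-S6 with a bond order of 0.53 at the transition state and C7-O8 with a bond order of 0.43. Across the bridge you find O8-C1 with a bond order of 1.49 and C1-S6 with a bond order of 1.37. Set against the two ends of the path, C7-S6 stands at 52% of its change in bond order, and C7-O8 stands at 55% of its change in bond order. Which of the two has come further? At the transition state, C7-O8 and C7-S6 are about equally far along.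

Where between reactant and product does this structure lie? The two forming and breaking bonds have made 54% of their change in bond order on average at the transition state, and this is a central transition state. Is there any intermediate stage to look for? The path runs in one stage.

What happens to the charge on the two atoms that trade places at C7? The reactant has S6 with a charge of -0.16 e at the reactant end of the path and O8 with a charge of -0.27 e. The saddle point has S6 with a charge of -0.05 e at the transition state and O8 with a charge of -0.35 e.

Only now do you turn to energy. Here the level is ωB97M-V/def2-TZVP//B3LYP-D3(BJ)/def2-SVP in the gas phase, energies are told in electronic energy with zero-point energy and a barrier is measured from the minimum at the reactant end of the path, save where something else is named. How high is the climb? The calculation gives a barrier that comes to 40.8 kcal/mol in electronic energy with zero-point energy above the minimum at the reactant end of the path at ωB97M-V/def2-TZVP//B3LYP-D3(BJ)/def2-SVP in the gas phase. And where does the step end? The path closes with a reaction energy of -13.5 kcal/mol in electronic energy with zero-point energy between the minima at the two ends of the path at ωB97M-V/def2-TZVP//B3LYP-D3(BJ)/def2-SVP in the gas phase.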